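Two bonds have to break in `C[c:2]1[n:1][n:3](-c2cccc([N+](=O)[O-])c2)[c:7](=O)[o:6]1>>C[C:2]#[N+:1][N-:3]c1cccc([N+](=O)[O-])c1.O=[C:7]=[O:6]`: C2-O6 and N3-C7. As drawn, from left to right, this step is a loss of carbon dioxide from a 1,3,4-oxadiazol-2(3H)-one to a nitrile imine. Nothing has to be joined between atoms that start apart, as every bonded pair on the right is already a bonded pair on the left.

Left side first: one molecule, a five-membered ring of two carbons, two nitrogens and one oxygen. Going round, the ring runs C2, N1, N3, C7, O6, and O6 closes back onto C2. C2 carries the methyl group and is double-bonded to N1. N3 carries a phenyl ring with a nitro group at the meta position, which gives N3 three neighbours: N1, C7 and the phenyl carbon. C7 is a carbonyl carbon, with its exocyclic oxygen on top of its two ring bonds.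

Right side: two separate molecules. One is carbon dioxide, `O=[C:7]=[O:6]`, built from C7, O6 and the exocyclic oxygen. Here C7-O6 rises to a double bond, and O6 has C7 as its sole partner. The other is the open chain `C[C:2]#[N+:1][N-:3]c1cccc([N+](=O)[O-])c1`. In it C2-N1 is drawn as a triple bond, with the methyl group on C2 at one end. N1 carries a formal plus charge. N3 carries a formal minus charge and has two neighbours, N1 and the phenyl carbon.

Each reaction energy is taken between the separate, relaxed molecules of the two sides; both levels are run on one set of geometries, from B3LYP-D3(BJ)/def2-SVP; electronic energies in the gas phase are used throughout. From M06-2X/def2-TZVP to ωB97M-V/def2-TZVP this step's reaction energy goes from 43.3 kcal/mol to 46.6 kcal/mol; that is a shift of +3.3 kcal/mol. Among the 111 steps counted for this class, the shift has its median at +2.5 kcal/mol; +1.6 kcal/mol to +3.8 kcal/mol holds eight of ten; among those counted, this step lies inside that span. As to a further step of the class, its reaction energy at M06-2X/def2-TZVP plus 2.5 kcal/mol stands for the one at ωB97M-V/def2-TZVP, give or take 1.3 kcal/mol, as far as that span reaches from the median; what the margin covers is the shift's spread among the counted steps, not the error of either level. Applied to this step, the rule turns 43.3 kcal/mol into 45.8 kcal/mol (plus 2.5 kcal/mol), against 46.6 kcal/mol at ωB97M-V/def2-TZVP; the two values lie 0.8 kcal/mol apart, inside the margin.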